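The groups at the reacting atoms can be read off the reaction as drawn: `O=c1o[cH:4][cH:1][cH:7][c:9]1C(F)(F)F.CC(C)(C)[C:3]#[CH:8]>>CC(C)(C)[C:3]1=[CH:8][C@H:4]2OC(=O)[C@:9]1(C(F)(F)F)[CH:7]=[CH:1]2`. As drawn, from left to right, this step is a Diels-Alder reaction of a 2-pyrone with an alkyne. In the pyrone `O=c1o[cH:4][cH:1][cH:7][c:9]1C(F)(F)F`, the six-membered ring holds one oxygen atom and a carbonyl carbon bonded to it. C4 is bonded to the ring oxygen and bears one hydrogen. C9, at the other end of the chain C4, C1, C7, C9, bears the trifluoromethyl group and is bonded to the carbonyl carbon. C1 and C7, the two inner atoms of that chain, each bear one hydrogen and no other substituent. The drawing places double bonds at C1-C4 and C9-C7, and a single bond at C7-C1. In the alkyne `[CH:8]#[C:3]C(C)(C)C`, C3 bears the tert-butyl group, C8 bears one hydrogen, and a triple bond joins the two atoms. The substituted carbon of the alkyne meets the substituted end of the pyrone chain. Two bonds form, C9-C3 and C4-C8. C1-C4 drops to a single bond, and C9-C7 drops to a single bond. C7-C1 rises to a double bond. C3-C8 drops to a double bond. The carbonyl group and the ring oxygen take part in none of these changes. New in the product `CC(C)(C)[C:3]1=[CH:8][C@@H:4]2[CH:1]=[CH:7][C@@:9]1(C(F)(F)F)C(=O)O2` is a six-membered ring of the carbons C9, C3, C8, C4, C1 and C7, spanned between C4 and C9 by the bridge of ring oxygen and carbonyl carbon. C9 now bears four carbon substituents, the trifluoromethyl carbon among them, and C4 bears oxygen, hydrogen and two ring carbons. Counted from the separated molecules: electronic energies, gas phase, geometries from B3LYP-D3(BJ)/def2-SVP throughout. From B3LYP/def2-SVP to B3LYP-D3(BJ)/def2-SVP this step's barrier goes from 29.1 kcal/mol to 18.9 kcal/mol: by -10.2 kcal/mol. In its class, 30 steps computed alike, the same change comes to -10.4 kcal/mol in the median and to between -11.1 kcal/mol and -9.5 kcal/mol in eight of ten: this step lies inside that span. Add the class's median to a barrier at B3LYP/def2-SVP: in eight of ten or more of these steps the sum lay within 0.9 kcal/mol of the barrier at B3LYP-D3(BJ)/def2-SVP; on a next step of the class allow for as much. For this step the sum is 18.7 kcal/mol and the barrier at B3LYP-D3(BJ)/def2-SVP 18.9 kcal/mol: 0.2 kcal/mol apart, within the allowance; with nothing added the two barriers lie 10.2 kcal/mol apart; this step is itself among the 30 steps counted. B3LYP-D3(BJ)/def2-SVP puts this step's barrier too low: on the same geometries ωB97M-V/def2-TZVP gives 26.0 kcal/mol.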